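The step is written `CC(C)(C)[N:9]=[N+:3]=[N-:8].C/[CH:1]=[CH:7]\C=O>>CC(C)(C)[N:9]1[N:3]=[N:8][C@H:1](C)[C@@H:7]1C=O`. On the azide side, N9 carries a tert-butyl group and is bonded to N3, the central nitrogen, which is bonded in turn to the terminal N8. On the alkene side, C1 carries a methyl group and C7 carries the carbonyl group of an aldehyde, with a hydrogen on each of the two carbons. As drawn, from left to right, this step is a 1,3-dipolar cycloaddition of an azide to an alkene. Two bonds form, N9-C7 and N8-C1. They join the azide chain and the two alkene carbons into a five-membered ring in the product, with the tert-butyl group on N9, the aldehyde group on C7 and the methyl group on C1. In that ring, N9-N3 drops to a single bond and C7-C1 drops to a single bond.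

The saddle point and the minima on both sides were optimised at B3LYP-D3(BJ)/def2-SVP, and every other level in this account is a single point on those geometries. At the saddle point the reacting atoms form a ring of five atoms, and the arrangement is s-trans: the oxygen of the non-reacting carbonyl group on C7 lies on the side of its bond to C7 away from the double bond C7-C1. How high is the barrier to this structure? How much does that number depend on the level? And what becomes of the reaction energy from level to level?

Unless something else is named, an energy here is an electronic energy at B3LYP-D3(BJ)/def2-SVP in the gas phase and a barrier is counted from the separated molecules. Three single points stand beside the geometry's own level. For the first, going from B3LYP-D3(BJ)/def2-SVP to B3LYP/6-31G(d)//B3LYP-D3(BJ)/def2-SVP, in electronic energy in the gas phase, raises the barrier, counted from the separated molecules, by 6.8 kcal/mol. For the second, going from B3LYP-D3(BJ)/def2-SVP to M06-2X/6-311+G(d,p)//B3LYP-D3(BJ)/def2-SVP, in electronic energy in the gas phase, raises the barrier, counted from the separated molecules, by 4.5 kcal/mol. For the third, going from B3LYP-D3(BJ)/def2-SVP to M06-2X/def2-TZVP//B3LYP-D3(BJ)/def2-SVP, in electronic energy in the gas phase, raises the barrier, counted from the separated molecules, by 7.7 kcal/mol.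

The barriers themselves come in the same order. The geometry's own level yields a barrier of 13.5 kcal/mol in electronic energy above the separated molecules at B3LYP-D3(BJ)/def2-SVP in the gas phase. The first single point yields a barrier of 20.3 kcal/mol in electronic energy above the separated molecules at B3LYP/6-31G(d)//B3LYP-D3(BJ)/def2-SVP in the gas phase. The second shows a barrier of 18.0 kcal/mol in electronic energy above the separated molecules at M06-2X/6-311+G(d,p)//B3LYP-D3(BJ)/def2-SVP in the gas phase. The third shows a barrier of 21.2 kcal/mol in electronic energy above the separated molecules at M06-2X/def2-TZVP//B3LYP-D3(BJ)/def2-SVP in the gas phase.

Now the reaction energies, again in that order. The geometry's own level yields a -22.6 kcal/mol reaction energy in electronic energy between the separate, relaxed molecules of the two sides at B3LYP-D3(BJ)/def2-SVP in the gas phase. The first single point yields a -15.8 kcal/mol reaction energy in electronic energy between the separate, relaxed molecules of the two sides at B3LYP/6-31G(d)//B3LYP-D3(BJ)/def2-SVP in the gas phase. The second shows a -29.0 kcal/mol reaction energy in electronic energy between the separate, relaxed molecules of the two sides at M06-2X/6-311+G(d,p)//B3LYP-D3(BJ)/def2-SVP in the gas phase. The third shows a -25.3 kcal/mol reaction energy in electronic energy between the separate, relaxed molecules of the two sides at M06-2X/def2-TZVP//B3LYP-D3(BJ)/def2-SVP in the gas phase.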